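`c1cn[n:1][c:6]([N:5]=[N+:7]=[N-:9])c1`

The reactant has a six-membered ring with two adjacent nitrogens. One of them, N1, is bonded to C6, and C6 carries the azide group through N5. The chain runs on through N7 to the terminal N9. The step is drawn as `c1cn[n:1][c:6]([N:5]=[N+:7]=[N-:9])c1>>c1cn[n:1]2[n:9][n:7][n:5][c:6]2c1`. The step drawn here, read from left to right, is an azide-tetrazole ring closure. The bond N1-N9 forms. The product carries a five-membered ring fused to the six-membered one.

From the structures one would expect the azide to have to bend toward N1. The six-membered ring would also have to give up some of its delocalization. The forecaster reasoned that these two costs set the barrier. The forecaster judged the bending to be cheap. It also judged the closure to be well set up with the azide attached directly at the carbon next to N1. For the energy of the step, the forecaster reasoned that the new tetrazole ring would make up for the lost delocalization. That gain was expected to offset the conversion of the azide's cumulated pi bonds into ring bonds as well. The closed form should then lie below the open one.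

What follows is electronic energy at ωB97M-V/def2-TZVP on geometries from B3LYP-D3(BJ)/def2-SVP in the gas phase wherever nothing else is named, with each barrier counted from the reactant at its lowest located minimum. The calculation gives a barrier of 18.8 kcal/mol in electronic energy above the reactant at its lowest located minimum at ωB97M-V/def2-TZVP//B3LYP-D3(BJ)/def2-SVP in the gas phase. The blind forecast of 21.0 kcal/mol for the barrier in electronic energy above the reactant at its lowest located minimum at ωB97M-V/def2-TZVP//B3LYP-D3(BJ)/def2-SVP in the gas phase was 2.2 kcal/mol too high.

Zero-point energy is the first term to include, and with it the step has a barrier of 18.4 kcal/mol in electronic energy with zero-point energy above the reactant at its lowest located minimum at ωB97M-V/def2-TZVP//B3LYP-D3(BJ)/def2-SVP in the gas phase. The enthalpy of activation is the heat content of the saddle point minus that of the reactant, with vibrational energy counted in both. That quantity appears as a barrier of 17.8 kcal/mol in enthalpy above the reactant at its lowest located minimum at ωB97M-V/def2-TZVP//B3LYP-D3(BJ)/def2-SVP in the gas phase. The harmonic treatment yields a barrier of 19.2 kcal/mol in free energy (harmonic, 1 atm) above the reactant at its lowest located minimum at ωB97M-V/def2-TZVP//B3LYP-D3(BJ)/def2-SVP in the gas phase. A change of standard state gives a barrier of 19.2 kcal/mol in free energy (harmonic, 1 M) above the reactant at its lowest located minimum at ωB97M-V/def2-TZVP//B3LYP-D3(BJ)/def2-SVP in the gas phase. The treatment of the low modes comes next, with a barrier of 19.1 kcal/mol in free energy (low modes after Grimme, 1 atm) above the reactant at its lowest located minimum at ωB97M-V/def2-TZVP//B3LYP-D3(BJ)/def2-SVP in the gas phase. Its counterpart for the other standard state is a barrier of 19.1 kcal/mol in free energy (low modes after Grimme, 1 M) above the reactant at its lowest located minimum at ωB97M-V/def2-TZVP//B3LYP-D3(BJ)/def2-SVP in the gas phase.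

The count also has a starting point of its own at the reactant end of the path. From there the saddle point stands at a barrier of 18.8 kcal/mol in electronic energy above the minimum at the reactant end of the path at ωB97M-V/def2-TZVP//B3LYP-D3(BJ)/def2-SVP in the gas phase.

The path ends in the fused product. The step has a reaction energy in electronic energy between the minima at the two ends of the path at B3LYP-D3(BJ)/def2-SVP in the gas phase that comes to -5.4 kcal/mol. The step has a reaction energy in electronic energy between the minima at the two ends of the path at ωB97M-V/def2-TZVP//B3LYP-D3(BJ)/def2-SVP in the gas phase that comes to -10.5 kcal/mol. The step also has a reaction energy in electronic energy between the separate, relaxed molecules of the two sides at ωB97M-V/def2-TZVP//B3LYP-D3(BJ)/def2-SVP in the gas phase that comes to -10.5 kcal/mol. The blind forecast of -6.0 kcal/mol for the reaction energy in electronic energy between the separate, relaxed molecules of the two sides at ωB97M-V/def2-TZVP//B3LYP-D3(BJ)/def2-SVP in the gas phase was 4.5 kcal/mol too high.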